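The bonds at stake in `C[N:3](C)[C@:4]1(CC2CCC2)[N:2]=[N:6]1>>C[N:3](C)[C:4]CC1CCC1.[N:2]#[N:6]` are C4-N2, C4-N6 and N2-N6.

The step drawn here, read from left to right, is a loss of dinitrogen from a diazirine to a carbene.

What is the reactant? The molecule `C[N:3](C)[C:4]1(CC2CCC2)[N:2]=[N:6]1` holds a three-membered ring of C4, N2 and N6. N2 and N6 are joined to each other by a double bond, and each is joined to C4 by a single bond. C4 carries no hydrogen, and no atom on either side of the arrow bears a formal charge.

What sits on C4 beyond the ring? It bears two groups. One is the dimethylamino group, attached through its nitrogen N3, which carries two methyl groups. The other is a methylene carbon that links C4 to a cyclobutane ring, a ring of four carbons. That ring and the two methyl groups are drawn alike on both sides of the arrow.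

Which bonds change, and how? C4-N2 breaks and C4-N6 breaks in the same step, and the three-membered ring opens. No bond is drawn between atoms that start apart. N2-N6 rises to a triple bond, and N2 and N6 depart as the separate molecule `N#N`.

What is new in the remaining fragment? In `C[N:3](C)[C:4]CC1CCC1`, C4 has lost both of its bonds to the ring nitrogens and now bears two neighbours, N3 and the methylene carbon.

Geometries from B3LYP-D3(BJ)/def2-SVP; on them electronic energies in the gas phase, barriers from the reactant at its lowest located minimum.

This step's barrier reads 21.3 kcal/mol at M06-2X/def2-TZVP and 19.6 kcal/mol at ωB97M-V/def2-TZVP, a move by -1.7 kcal/mol.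

The 53 steps of its class computed alike show -2.1 kcal/mol in the median for that change, eight of ten between -2.4 kcal/mol and -1.8 kcal/mol: this step lies over the upper end of that span.

A next step of this class computed alike: its barrier at M06-2X/def2-TZVP plus the class's median, give or take 0.3 kcal/mol, is what to expect at ωB97M-V/def2-TZVP: it held in eight of ten or more of these steps.

On this step itself 21.3 kcal/mol with the median added gives 19.2 kcal/mol, 0.4 kcal/mol from the 19.6 kcal/mol at ωB97M-V/def2-TZVP: outside that allowance; without the median added the miss is 1.7 kcal/mol; this step is itself among the 53 steps counted.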